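What sits next to the metal? Here is the step: `[CoH:3]<-1(<-[C-]#[O+])(<-[C-:2]#[O+])(<-[P:1](c2ccccc2)(c2ccccc2)c2ccccc2)<-[CH:4](=[CH2:6]1)[C@@H](O)[C@@H](O)CN>>[Co:3]([CH2:6][CH2:4][C@@H](O)[C@H](CN)O)(<-[C-:2]#[O+])(<-[P:1](c1ccccc1)(c1ccccc1)c1ccccc1)<-[C-]#[O+]`. At the start Co3 holds triphenylphosphine and two carbon monoxide ligands. Beside those ligands you also find the hydride H3 and the alkene C4-C6, and the inner carbon C4 carries a chain with two hydroxyl groups and an amine at its end. How do you read the bonds to cobalt? An arrow in the drawing shows a ligand atom that lends electrons to the metal, and neighbouring carbons with arrows are held side-on as one unit. Now look across to the end of the step, where Co3 holds C6 as an alkyl. The step is a hydride shift from cobalt to the inner carbon of a bound alkene. The alkene starts lined up with the bond from Co3 to H3. Both geometries and energies were computed with OrbMol v2, a neural network potential; OrbMol v2 was fitted to ωB97M-V/def2-TZVPD, and a small network taught at this level on like steps corrected energies and geometries alike. At the start P1 stands opposite H3 on Co3, and at the end it still stands opposite H3.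

The forecaster had the drawing, the kind of step, the method and a note on the starting form, and no number. The forecaster judged the shift easy, as a late, electron-rich metal holds only a weak bond to hydrogen and the alkene was already in place, leaving no rotation to pay for. It reasoned that the phosphine, a strong donor, loosened that bond and pushed the hydride onto the alkene, further than a carbon monoxide in the same seat. It added that the two carbon monoxide ligands withdrew density and kept the alkene electrophilic, which helped as well. Against this it set a small cost, for the hydrogen had to reach the more crowded carbon, which must pyramidalise with its bulky chain beside the phosphine. It expected any hydrogen bonds from the hydroxyl and amine groups to stay similar from start to saddle, with little net effect. It judged that the hydrogen stayed in contact with the unsaturated metal as the alkyl formed, giving a low-lying product. The forecaster therefore placed the saddle early to central, with the cobalt-hydrogen bond stretched only modestly and the new carbon-hydrogen bond still long, and it committed to a modest barrier.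

And what did the calculation give? The measure is gas-phase electronic energy, from the starting minimum. It finds a saddle point 2.5 kcal/mol above the start. The path was followed from one starting conformer. The guess of 9.0 kcal/mol for the barrier proved 6.5 kcal/mol too high. What about the two ends of the step? End minus start comes to 0.1 kcal/mol, and the two count as level. What must you keep in mind with such figures? In one direction, forward or back, the barrier lies near the method's error. The electronic energies contain no zero-point energy, while a hydrogen moves in this step.

Which bonds take part? C4-H3 forms, and Co3-H3 and Co3-C4 pass into an agostic contact. How far has the hydrogen come? C4-H3 is 1.64 Å at the top of the barrier and 1.26 Å in the final form. On C4-H3 in the transition state the forecaster gave 1.65 Å, which is 0.01 Å too long. And on the metal side? At the top of the barrier Co3-H3 reads 1.49 Å; it is 1.47 Å in the starting form and 1.60 Å in the final form. For Co3-H3 in the transition structure the forecast came to 1.55 Å, 0.06 Å too long. What happens to the inner carbon? Co3-C4 runs from 2.21 Å through 2.13 Å at the top of the barrier to 2.14 Å. The drawing leaves it out, but at the end H3 and C4 are still held by Co3, an agostic contact. And the alkene itself? C4-C6 is 1.36 Å in the starting form, 1.40 Å at the top of the barrier and 1.46 Å in the final form. Co3-C6 moves from 2.08 Å at the top of the barrier to 1.99 Å in the final form. At the top of the barrier the angle C6-Co3-H3 comes to 88°. What do the ligands that stay do? In the starting form Co3-P1 is 2.20 Å, at the top of the barrier 2.17 Å, in the final form 2.14 Å. Co3-C2 stands at 1.78 Å at the top of the barrier, against 1.76 Å in the starting form and 1.81 Å in the final form.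

What else belongs to the picture? The complex was computed as a singlet at all three points. Forms with the ligands rearranged were not computed. No other reactive group of the molecule was tried. Which carbon ends on cobalt was set by the drawing and not found by the calculation.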